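In `COC(=O)[C:6](C)=[N+:8]=[N-:2].C1[CH:7]=[CH:1]1>>COC(=O)[C@@:6]1(C)[N:8]=[N:2][C@@H:1]2C[C@H:7]12`, carbon C6 of the diazo compound carries a methyl group and a methyl ester group and is bonded to N8, which is in turn bonded to the terminal nitrogen N2. As drawn, N8 bears a formal positive charge and N2 a formal negative charge. The partner, `[CH:1]1=[CH:7]C1`, is cyclopropene, a three-membered ring of two alkene carbons and one methylene carbon. Its alkene carbons, C7 and C1, each bear one hydrogen and no other substituent, and both are bonded to the methylene carbon. As drawn, from left to right, this step is a 1,3-dipolar cycloaddition of a diazo compound to an alkene.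

The three atoms C6, N8 and N2 of the diazo unit add across the double bond of the ring. The new bond C6-C7 links the carbon bearing the methyl and ester groups to one alkene carbon. The new bond N2-C1 links the terminal nitrogen to the other alkene carbon. C6-N8 drops to a single bond, and C7-C1 drops to a single bond. No bond within the methyl group or the ester group changes. The product, `COC(=O)[C@@:6]1(C)[N:8]=[N:2][C@@H:1]2C[C@@H:7]21`, contains a new five-membered ring made up of C6, N8, N2, C1 and C7, with a double bond between the two nitrogens and no formal charge on either. This ring shares C7-C1 with the three-membered ring. C6 now bears the methyl group, the ester group, N8 and C7, while C1 and C7 each keep one hydrogen and the methylene carbon. C6, C1 and C7 are stereocentres as drawn.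

Both barriers are electronic energies in the gas phase, counted from the separated molecules, on geometries from B3LYP-D3(BJ)/def2-SVP. This step's barrier reads 14.7 kcal/mol at B3LYP/def2-SVP and 7.1 kcal/mol at B3LYP-D3(BJ)/def2-SVP, a move by -7.6 kcal/mol. Its class, 633 steps computed alike, has a median of -8.4 kcal/mol for that change, with eight of ten from -10.2 kcal/mol to -6.8 kcal/mol: this step lies inside that span. What to allow for on a next step of this class computed alike: 1.8 kcal/mol around the barrier at B3LYP/def2-SVP with the class's median added, as in eight of ten or more of these steps. Tried on this step: 6.3 kcal/mol expected, 7.1 kcal/mol found at B3LYP-D3(BJ)/def2-SVP: off by 0.8 kcal/mol, inside the allowance.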